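Take this step: `CC(C)C[S@@:8](=O)[O:1][CH2:9][C:4]#[CH:6]>>CC(C)C[S@:8](=O)([CH:6]=[C:4]=[CH2:9])=[O:1]`. As drawn, from left to right, this step is a [2,3] rearrangement of a propargyl sulfinate to an allenyl sulfone. What sits at the reacting atoms? S8 carries an isobutyl group and an unlabelled oxygen joined by a double bond, and O1 links S8 to C9 through single bonds. C9 is a methylene carbon, and its other neighbour is C4, one end of the triple bond. The other end, C6, bears one hydrogen. Which bonds are made and broken? C6-S8 forms, a new bond between the alkyne end and the sulfur, and C9-O1 breaks. What happens to the bonds between them? C4-C9 rises to a double bond, and O1-S8 rises to a double bond. C6-C4 is a triple bond in the reactant and a double bond in the product. The allene chain of the product runs C6, C4, C9, with one hydrogen on C6 and two on C9. And the saddle point? There the reacting atoms form a ring of five atoms. A barrier is counted from the reactant at its lowest located minimum; every barrier here is an electronic energy at B3LYP-D3(BJ)/def2-SVP; no structure was relaxed in a solvent model: each such model acts on the gas-phase geometries as they are. This step has a barrier of 34.3 kcal/mol in the gas phase and one of 30.9 kcal/mol in a conductor-like polarizable continuum model of acetonitrile; that makes a shift of -3.4 kcal/mol. Taking the 79 counted steps of the class together, this change of medium moves the barrier by -1.9 kcal/mol in the median; -3.1 kcal/mol to -1.3 kcal/mol covers eight of ten steps; this step, itself counted, lies below that span. As for a further step of this class, take 1.9 kcal/mol off the value in the gas phase, and the result estimates that step's barrier in the conductor-like model of acetonitrile, plus or minus 1.2 kcal/mol, the span's greatest distance from the median; that margin is on the change of medium alone; more than half of the median shift is margin here (1.2 kcal/mol of 1.9 kcal/mol): the direction carries to a further step, the size much less so. Carried out on this step, the rule gives 34.3 kcal/mol less 1.9 kcal/mol, that is 32.4 kcal/mol; the calculation in the conductor-like model of acetonitrile gives 30.9 kcal/mol; the two lie 1.5 kcal/mol apart, outside the margin; without the 1.9 kcal/mol of the rule the gap is 3.4 kcal/mol. The def2-SVP basis is too small for the bonds of oxidised sulfur. On the same geometries the more reliable ωB97M-V/def2-TZVP gives this step a gas-phase barrier of 28.8 kcal/mol.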